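What does putting a 2-pyridyl group in place of a 4-fluorophenyl group on the alkyne change at the transition state? The reaction, drawn for the 2-pyridyl member, is `C[N+:7](=[CH2:9])[N-:5]C(=O)C(F)(F)F.c1ccc([C:1]#[CH:2])nc1>>C[N:7]1[CH2:9][CH:2]=[C:1](c2ccccn2)[N:5]1C(=O)C(F)(F)F`. The molecule `[CH2:9]=[N+:7](C)[N-:5]C(=O)C(F)(F)F` is common to both members, and the alkyne is `[CH:2]#[C:1]c1ccccn1` in one and `[CH:2]#[C:1]c1ccc(F)cc1` in the other. Reading the drawing, C9 forms a new bond to C2 and N5 forms a new bond to C1, while C9-N7 drops to a single bond and C1-C2 goes from a triple to a double bond. The ring that closes holds five atoms: N7, C9, C2, C1 and N5. The varied group stands on C1, an atom that gains a bond, and C2 is its neighbour.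

What has to be known? How high is the barrier in each member? How long is each new bond at the transition state, and how does each step end?

The energies need a convention: unless something else is named, an energy here is an electronic energy at ωB97M-V/def2-TZVP on geometries from B3LYP-D3(BJ)/def2-SVP in the gas phase and a barrier is counted from the separated molecules. In the calculation, from the 4-fluorophenyl member to the 2-pyridyl member the barrier in electronic energy above the separated molecules at ωB97M-V/def2-TZVP//B3LYP-D3(BJ)/def2-SVP in the gas phase goes down by 1.1 kcal/mol, from 12.1 kcal/mol to 11.0 kcal/mol.

A barrier alone leaves the structures unseen, and each transition state has to be inspected bond by bond. For any word on how far a bond has come, bond orders are Wiberg bond orders in the IAO basis, at B3LYP-D3(BJ)/def2-SVP.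

The group stands on C1. The next bond to ask about is N5-C1. In the optimised structures, N5-C1 at the transition state of the 2-pyridyl member, 2.62 Å, is shorter than that bond at the transition state of the 4-fluorophenyl member, 2.71 Å.

What about C9-C2, and the progress of the two forming bonds? The two members are about the same in the C9-C2 distance, the mean share of their change in bond order that the two forming bonds have made and the synchronicity, all at the transition state.

Which new bond has come further within each member? At the transition state of the 4-fluorophenyl member, N5-C1 is less advanced than C9-C2, and at the transition state of the 2-pyridyl member, C9-C2 is further along than N5-C1.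

Where on the path do these structures stand? The transition state is early in both members.

Where does each step end? For the products `CN1CC=C(c2ccccn2)N1C(=O)C(F)(F)F` and `CN1CC=C(c2ccc(F)cc2)N1C(=O)C(F)(F)F`, the reaction energy in electronic energy between the separate, relaxed molecules of the two sides at ωB97M-V/def2-TZVP//B3LYP-D3(BJ)/def2-SVP in the gas phase for the 2-pyridyl member, -61.3 kcal/mol, is lower than that for the 4-fluorophenyl member, -58.3 kcal/mol.

Does the barrier go with the N5-C1 distance at the transition state?

In this pair the lower barrier in electronic energy above the separated molecules at ωB97M-V/def2-TZVP//B3LYP-D3(BJ)/def2-SVP in the gas phase goes with the shorter N5-C1 distance at the transition state.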